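`[CH2:9]=[N+:8]=[N-:5].Fc1ccc([C:3]#[CH:1])cc1`

As drawn, the reacting carbon C9 carries two hydrogens, C1 carries one hydrogen, and C3 carries a para-fluorophenyl group: `[CH2:9]=[N+:8]=[N-:5].Fc1ccc([C:3]#[CH:1])cc1>>Fc1ccc([C:3]2=[CH:1][CH2:9][N:8]=[N:5]2)cc1`. The step drawn here, read from left to right, is a 1,3-dipolar cycloaddition of a diazo compound to an alkyne.

Two molecules stand on the reactant side. One is diazomethane, `[CH2:9]=[N+:8]=[N-:5]`, a chain of three heavy atoms in which C9 is doubly bonded to N8 and N8 is doubly bonded to N5; N8 bears a formal positive charge and N5 a formal negative charge. The other is a terminal alkyne, `[CH:1]#[C:3]c1ccc(F)cc1`, with a triple bond between C1 and C3. One molecule stands on the product side, `Fc1ccc([C:3]2=[CH:1][CH2:9][N:8]=[N:5]2)cc1`, and it bears neither formal charge. Its ring has five atoms: C3, C1, C9, N8 and N5. Two bonds are new: C9-C1 joins the methylene carbon of the diazo unit to the hydrogen-bearing alkyne carbon, and N5-C3 joins the terminal nitrogen to the aryl-bearing alkyne carbon. C9-N8 drops to a single bond. C1-C3 is a double bond on the product side. No pair of atoms bonded on the reactant side is left unbonded.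

Reaction energies are differences between the separate, relaxed molecules of the two sides; one set of geometries, optimised at B3LYP-D3(BJ)/def2-SVP, serves both levels; the energies are electronic, in the gas phase. The reaction energy of this step is -51.0 kcal/mol at B3LYP/def2-SVP, -56.2 kcal/mol at B3LYP-D3(BJ)/def2-SVP: the reaction energy shifts by -5.2 kcal/mol. In this class, with 479 steps counted, the median shift is -7.3 kcal/mol, with eight of ten between -9.5 kcal/mol and -5.5 kcal/mol; this step, one of those counted, lies over that span. On a further step of the class, the estimate of the reaction energy at B3LYP-D3(BJ)/def2-SVP is the value at B3LYP/def2-SVP less 7.3 kcal/mol, allowing 2.2 kcal/mol (how far the span above reaches from its median); what the margin covers is the shift's spread among the counted steps, not the error of either level. This step by the rule: -51.0 kcal/mol less 7.3 kcal/mol comes to -58.3 kcal/mol, against -56.2 kcal/mol at B3LYP-D3(BJ)/def2-SVP; 2.1 kcal/mol apart, inside the margin; since the margin is the span's longer side, a step beyond the end nearer the median can still lie inside it.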